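What does replacing the methoxycarbonyloxy group by the 2-methoxyphenyl group do to the addition of a carbene across a terminal triple bond, and does the replacement show at either of the new bonds? The carbene `Cl[C]Cl` meets the alkyne `C#CC(C)(C)OC(=O)OC` in the reaction `[Cl:7][C:3][Cl:9].COC(=O)OC(C)(C)[C:1]#[CH:8]>>COC(=O)OC(C)(C)[C:1]1=[CH:8][C:3]1([Cl:7])[Cl:9]`. The second member has the alkyne `C#CC(C)(C)c1ccccc1OC` and the reaction `[Cl:7][C:3][Cl:9].COc1ccccc1C(C)(C)[C:1]#[CH:8]>>COc1ccccc1C(C)(C)[C:1]1=[CH:8][C:3]1([Cl:7])[Cl:9]`. Each product, `COC(=O)OC(C)(C)[C:1]1=[CH:8][C:3]1([Cl:7])[Cl:9]` and `COc1ccccc1C(C)(C)[C:1]1=[CH:8][C:3]1([Cl:7])[Cl:9]`, holds a three-membered ring. The carbene carbon C3 joins both ends of the triple bond, and C3-C1 and C3-C8 are the two new bonds. The changed group is bonded to neither C1 nor C8: it stands on the carbon that bears the two methyl groups, and that carbon is the neighbour of C1.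

Three matters are open. What happens to the barrier? At the transition state, what do C3-C1, at the carbon nearest the group, and C3-C8, at the terminal carbon, look like in each member? And where does the step end?

The barrier comes first. Here the level is ωB97M-V/def2-TZVP//B3LYP-D3(BJ)/def2-SVP in the gas phase, energies are told in electronic energy and a barrier is measured from the separated molecules, save where something else is named. Going from the methoxycarbonyloxy member to the 2-methoxyphenyl member lowers the barrier in electronic energy above the separated molecules at ωB97M-V/def2-TZVP//B3LYP-D3(BJ)/def2-SVP in the gas phase by 1.8 kcal/mol, from 3.0 kcal/mol to 1.2 kcal/mol.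

Next come the saddle points, with the bond at the neighbour of the group's carbon as the one to ask about, then its partner at the terminal carbon. The optimised structures give a length for each. C3-C1 at the transition state of the methoxycarbonyloxy member, 2.18 Å, is shorter than C3-C8, 2.61 Å. C3-C1 at the transition state of the 2-methoxyphenyl member, 2.21 Å, is shorter than C3-C8, 2.60 Å.

For the progress of each bond, the bond orders are of Wiberg's kind, in the IAO basis, at B3LYP-D3(BJ)/def2-SVP. Across the pair, the two members are about the same in the C3-C8 distance, the C3-C1 distance, the share of its change in bond order that C3-C8 has made and the share of its change in bond order that C3-C1 has made, all at the transition state. Taking the 2-methoxyphenyl member alone, C3-C1 and C3-C8 are about equally far along at the transition state of the 2-methoxyphenyl member. As for the place of the saddle point on the path, the transition state is early in both members.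

The step ends at the ring product of each member, and there the reaction energy in electronic energy between the separate, relaxed molecules of the two sides at ωB97M-V/def2-TZVP//B3LYP-D3(BJ)/def2-SVP in the gas phase for the 2-methoxyphenyl member, -70.4 kcal/mol, is lower than that for the methoxycarbonyloxy member, -69.2 kcal/mol. For the barrier once more, the barrier in electronic energy above the separated molecules at B3LYP-D3(BJ)/def2-SVP in the gas phase for the 2-methoxyphenyl member, -3.7 kcal/mol, is lower than that for the methoxycarbonyloxy member, -1.9 kcal/mol.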